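Start with the drawing, and look at which groups sit on the reacting atoms: `CC(=O)[N:9]=[S@:8](c1ccccc1)[CH2:3][C:2](C#N)=[CH2:1]>>CC(=O)[N:9]([CH2:1][C:2](C#N)=[CH2:3])[S:8]c1ccccc1`. On the left, S8 carries a phenyl group and a double bond to N9, and N9 carries an acetyl group. S8 also holds C3, a methylene carbon. Next to C3 stands C2, which bears the cyano group and a double bond to the methylene end C1. On the right, S8 and N9 stay joined, and the phenyl and acetyl groups stay where they were, but N9 now holds C1.

Which bonds have to change, then? You can read that off directly: C1-N9 forms and C3-S8 breaks. Meanwhile C1-C2 and S8-N9 drop to single bonds and C2-C3 rises to a double bond. The step drawn here, read from left to right, is a [2,3] rearrangement of an allyl sulfilimine to an N-allyl sulfenamide.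

What might you expect from the structures alone? The forecaster judged the barrier from two features: C3-S8 should be weak and polarisable, and N9 should be a good nucleophile toward C1. The forecaster reasoned that the cyano group on C2 should not raise the barrier much. The forecaster thought that C3-S8 would stretch before N9 came within bonding range of C1. The forecaster argued that a strong carbon-nitrogen bond should make the step exothermic, and that the transition state should therefore sit early. The forecaster pictured a single concerted event with no intermediate.

Now walk along the path with me. In the calculation, unless something else is named, an energy here is an electronic energy at B3LYP-D3(BJ)/def2-SVP in the gas phase and a barrier is counted from the minimum at the reactant end of the path. For the two bonds you will be watching, by bond order is meant the Wiberg bond order in the IAO basis, by charge the IAO charge.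

Keep your eye on C1-N9 and C3-S8: once 1% of the stretch of the path in which the bonds change lies behind, the electronic energy at B3LYP-D3(BJ)/def2-SVP in the gas phase has come to 2.8 kcal/mol above the minimum at the reactant end of the path; C1-N9 measures 2.80 Å (bond order 0.05), C3-S8 measures 1.97 Å (0.76).

Where does the transition state lie? 44% of the stretch of the path in which the bonds change lies before the transition state.

How high is that climb? One figure is a barrier of 15.6 kcal/mol above the minimum at the reactant end of the path, in electronic energy at ωB97M-V/def2-TZVP//B3LYP-D3(BJ)/def2-SVP in the gas phase. Beside it stands a barrier of 7.2 kcal/mol above the minimum at the reactant end of the path, in electronic energy at B3LYP-D3(BJ)/def2-SVP in the gas phase. The blind forecast of 22.0 kcal/mol for the barrier in electronic energy above the minimum at the reactant end of the path at B3LYP-D3(BJ)/def2-SVP in the gas phase came out 14.8 kcal/mol too high.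

On position, the blind forecast that the transition state would be early holds: judged by how far the bond changes have come at the transition state, 36% on average (under 40% early, over 60% late), the transition state is early; the per cent of the stretch says where it lies on the way, which is another measure.

And do C3-S8 and C1-N9 change together or one after the other? The blind forecast that C3-S8 would change before C1-N9 along the path has the bond orders leaning in its favour: they put C3-S8 ahead, though the lead is not wide enough on every measure for a firm call.

Take one more look at C1-N9 and C3-S8: once 49% of the stretch of the path in which the bonds change lies behind, the electronic energy at B3LYP-D3(BJ)/def2-SVP in the gas phase has come to 7.0 kcal/mol above the minimum at the reactant end of the path; C1-N9 measures 2.19 Å (bond order 0.36), C3-S8 measures 2.39 Å (0.39).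

The point at 49% of that stretch is not the path's end: its energy stands 37.3 kcal/mol above the minimum at the product end of the path. For the whole step the calculation finds a -30.3 kcal/mol reaction energy between the minima at the two ends of the path, in electronic energy at B3LYP-D3(BJ)/def2-SVP in the gas phase. The blind forecast that the path would run in one stage holds: the path runs in one stage. Oxidised sulfur needs a larger basis than def2-SVP. This step's reaction energy is better taken from ωB97M-V/def2-TZVP, which on the same geometries gives -23.6 kcal/mol.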